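Start with the drawing, the way you would plan it on a page. `[CH:8]#[N+:9][NH-:3].CC(C)N(C)[C:2]#[N:1]>>CC(C)N(C)[c:2]1[nH:3][n:9][cH:8][n:1]1` One partner, `[CH:8]#[N+:9][NH-:3]`, is a chain of three atoms: C8, N9 and N3, with C8 and N3 at its two ends. The other, `CC(C)N(C)[C:2]#[N:1]`, brings a cyano group, C2 and N1, and C2 is bonded to an amine nitrogen that carries a methyl and an isopropyl group. Two bonds form: C8-N1 and N3-C2. That closes the five-membered ring of `CC(C)N(C)c1ncn[nH]1`.

Now the second reaction. `[CH:8]#[N+:9][NH-:3].CCN(C)[C:2]#[N:1]>>CCN(C)[c:2]1[nH:3][n:9][cH:8][n:1]1` The chain is the same, the cyano group is the same, and the amine nitrogen still carries its methyl group. The one thing swapped is isopropyl for ethyl.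

The swapped group stands on no atom that gains a bond. It sits on the amine nitrogen, and that nitrogen is bonded to C2, the carbon that takes up the new bond to N3. N1 lies one atom beyond C2, and C8 arrives from the other partner.

So two questions are open. How high is the barrier with each group? And does a swap this close to C2 show up in N3-C2, in C8-N1, or in neither?

For the energies, barriers are counted from the separated molecules; unless something else is named they are given in electronic energy, in the gas phase, at ωB97M-V/def2-TZVP//B3LYP-D3(BJ)/def2-SVP. On the barrier itself, going from the ethyl member to the isopropyl member raises the barrier in electronic energy above the separated molecules at ωB97M-V/def2-TZVP//B3LYP-D3(BJ)/def2-SVP in the gas phase by 2.4 kcal/mol, from 6.9 kcal/mol to 9.3 kcal/mol.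

Next come the transition states, looked at bond by bond, and bond orders are Wiberg bond orders in the IAO basis, at B3LYP-D3(BJ)/def2-SVP. The bond to ask about is N3-C2, the one at the carbon beside the swapped group, and then C8-N1 at the other end of the ring. How far has each come in the two members? The two members are about the same in the mean share of their change in bond order that the two forming bonds have made, the share of its change in bond order that C8-N1 has made and the share of its change in bond order that N3-C2 has made, all at the transition state.

Within the ethyl member, the two new bonds can be set against each other. C8-N1 is further along than N3-C2 at the transition state of the ethyl member.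

How evenly do the two bonds change in each member? The synchronicity at the transition state of the ethyl member, 0.36, is smaller than that at the transition state of the isopropyl member, 0.49.

Where on the path do the transition states stand? In the calculation, the transition state is early in both members.

Both reactions end in the ring, and the reaction energy in electronic energy between the separate, relaxed molecules of the two sides at ωB97M-V/def2-TZVP//B3LYP-D3(BJ)/def2-SVP in the gas phase for the ethyl member, -88.4 kcal/mol, is lower than that for the isopropyl member, -86.8 kcal/mol.

One look remains, at the barriers from the method that produced the geometries. The barrier in electronic energy above the separated molecules at B3LYP-D3(BJ)/def2-SVP in the gas phase for the isopropyl member, 5.6 kcal/mol, is higher than that for the ethyl member, 3.7 kcal/mol.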